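Question: how high is the barrier of the step below, and what happens to the quoted number when the level of theory and the medium are changed?

The step as drawn is `CC(C)/[CH:2]=[S+:3]/[O-:7].CS[C:4](C)=[CH2:1]>>CS[C@:4]1(C)[C@H:2](C(C)C)[S:3][O:7][CH2:1]1`. On the left, C2 bears an isopropyl group and one hydrogen and is joined by a double bond to S3, which carries a formal positive charge. O7 sits on S3 and carries a formal negative charge. In the alkene, C1 is a methylene end, and C4 bears a methyl group and a methylthio group. On the right, C2 is bonded to C4 and O7 is bonded to C1, so a five-membered ring closes through C1, C4, C2, S3 and O7. Two bonds form, C2-C4 and O7-C1, and the double bonds C2-S3 and C4-C1 drop to single bonds. As drawn, from left to right, this step is a 1,3-dipolar cycloaddition of a sulfine (a thiocarbonyl oxide) to an alkene. This sulfine has two forms, and this step starts from the one with the larger group on carbon across from the oxygen; its barrier and reaction energy count from that form alone. At the transition state, the reacting atoms form a ring of five atoms, and the arrangement is exo. Endo and exo go by the alkene's methyl group here, and not by its thioether group.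

Three things are open. How high does this saddle point stand? How does that figure move from one level of theory to another on the same geometries? What does a continuum medium do to it?

For all that follows, energies are given in electronic energy at ωB97M-V/def2-TZVP//B3LYP-D3(BJ)/def2-SVP in the gas phase and a barrier is counted from the separated molecules, unless something else is named. The saddle point of this step stands at a barrier that comes to 25.4 kcal/mol above the separated molecules, in electronic energy at ωB97M-V/def2-TZVP//B3LYP-D3(BJ)/def2-SVP in the gas phase.

Now the level of theory: on the geometries optimised at B3LYP-D3(BJ)/def2-SVP, the saddle point's and those of the minima on both sides, the barrier in electronic energy above the separated molecules in the gas phase comes to 12.4 kcal/mol at B3LYP-D3(BJ)/def2-SVP, 13.7 kcal/mol at B3LYP-D3(BJ)/6-31G(d), 22.1 kcal/mol at PBE0-D3(BJ)/def2-TZVP, 29.1 kcal/mol at ωB97X-D/def2-TZVP and 25.4 kcal/mol at ωB97M-V/def2-TZVP. Each shift is counted against the level of the geometries. Keeping the same functional, in electronic energy in the gas phase, the change from B3LYP-D3(BJ)/def2-SVP to B3LYP-D3(BJ)/6-31G(d)//B3LYP-D3(BJ)/def2-SVP raises the barrier, counted from the separated molecules, by 1.3 kcal/mol. Turning to the next functional, in electronic energy in the gas phase, the change from B3LYP-D3(BJ)/def2-SVP to PBE0-D3(BJ)/def2-TZVP//B3LYP-D3(BJ)/def2-SVP raises the barrier, counted from the separated molecules, by 9.7 kcal/mol. The third shift has the same form: in electronic energy in the gas phase, the change from B3LYP-D3(BJ)/def2-SVP to ωB97X-D/def2-TZVP//B3LYP-D3(BJ)/def2-SVP raises the barrier, counted from the separated molecules, by 16.7 kcal/mol.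

Last comes the medium, with four continuum treatments taken in turn. For the first of them, at B3LYP-D3(BJ)/def2-SVP, in electronic energy, a conductor-like polarizable continuum model of acetonitrile in place of the gas phase raises the barrier, counted from the separated molecules, by 3.0 kcal/mol. For the second, at B3LYP-D3(BJ)/def2-SVP, in electronic energy, the SMD (solvation model based on density) continuum model of acetonitrile in place of the gas phase raises the barrier, counted from the separated molecules, by 3.0 kcal/mol. For the third, at B3LYP-D3(BJ)/def2-SVP, in electronic energy, a conductor-like polarizable continuum model of toluene in place of the gas phase raises the barrier, counted from the separated molecules, by 1.6 kcal/mol. For the fourth, at B3LYP-D3(BJ)/def2-SVP, in electronic energy, the SMD (solvation model based on density) continuum model of toluene in place of the gas phase raises the barrier, counted from the separated molecules, by 2.2 kcal/mol.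

The step leads on to the ring of the product. It has a reaction energy that comes to -21.3 kcal/mol between the minima at the two ends of the path, in electronic energy at ωB97M-V/def2-TZVP//B3LYP-D3(BJ)/def2-SVP in the gas phase. The path also carries a reaction energy that comes to -26.8 kcal/mol between the minima at the two ends of the path, in electronic energy at B3LYP-D3(BJ)/def2-SVP in the gas phase.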